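Student: What does `CCC(=O)[C:6]([S:5][CH2:8][CH:7]=[CH2:1])=[CH2:2]>>CCC(=O)[C:6](=[S:5])[CH2:2][CH2:1][CH:7]=[CH2:8]` pass through on its way across, how high is the climb, and where do the bonds stand at the top?

Tutor: On seeing these structures, the forecaster thought of six atoms joined in one cyclic transition state. Let us read the drawing with that thought in mind. C6 carries the ketone, the sulfur S5 and a double bond to the end carbon C2. S5 is also bonded to C8, C8 is bonded to C7, and C7 has a double bond to C1. On the product side, C2-C1 is a new bond and S5-C8 is lost. C6-S5 rises to a double bond, and so does C8-C7, while C2-C6 and C7-C1 each drop to a single bond. Go round from C2 through C6, S5, C8 and C7 to C1 and you have counted the six atoms of the ring. At the saddle point on this path they form a boat: they lie roughly as in the boat form of cyclohexane, not as in its chair form.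

The step drawn here, read from left to right, is a Claisen-type [3,3]-sigmatropic rearrangement of an allyl vinyl or allyl aryl ether, sulfide or amine.

Now follow the forecaster's reasoning, one question at a time. The forecaster reasoned that the ketone on C6 should help, because its carbonyl would be conjugated with the growing carbon-sulfur double bond. That should bring the barrier down from that of an unsubstituted allyl vinyl sulfide. The forecaster judged that the boat would still cost more than a chair. The forecaster inferred one figure for the barrier from these two pulls. For the lengths, the forecaster pictured sulfur as a large atom with long bonds. It expected the breaking bond to be long at the transition state, because a carbon-sulfur bond would be long by nature. The forecaster guessed a length for each of the two bonds. It thought that the thione product would not be strongly stabilized. With a small driving force, the transition state should sit near the middle of the path.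

Let us turn to the calculation and take things in the order you asked them. Energies are given in free energy (low modes after Grimme, 1 atm) at ωB97M-V/def2-TZVP//B3LYP-D3(BJ)/def2-SVP in the gas phase, unless something else is named, and a barrier is counted from the reactant at its lowest located minimum. Setting the two sides of the step against each other, the calculation gives a reaction energy of -1.8 kcal/mol in free energy (low modes after Grimme, 1 atm) between the separate, relaxed molecules of the two sides at ωB97M-V/def2-TZVP//B3LYP-D3(BJ)/def2-SVP in the gas phase. The climb itself comes to a 30.0 kcal/mol barrier in free energy (low modes after Grimme, 1 atm) above the reactant at its lowest located minimum at ωB97M-V/def2-TZVP//B3LYP-D3(BJ)/def2-SVP in the gas phase. The blind forecast of 30.0 kcal/mol for the barrier in free energy (low modes after Grimme, 1 atm) above the reactant at its lowest located minimum at ωB97M-V/def2-TZVP//B3LYP-D3(BJ)/def2-SVP in the gas phase was exactly right, which counts as a hit. As for the route across, the path has a single stage.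

Next come the two bonds that are made and broken. For the forming bond, the optimised path has C2-C1 measuring 1.55 Å at the product end of the path and C2-C1 measuring 2.18 Å at the transition state. The forecast of 2.22 Å for C2-C1 was 0.04 Å too long, which counts as a hit. For the breaking bond, the path has S5-C8 measuring 1.83 Å at the reactant end of the path and S5-C8 measuring 2.40 Å at the transition state. The forecast of 2.42 Å for S5-C8 was 0.02 Å too long, which counts as a hit.

Lengths are one view of the top of the climb, and electrons give another. The bond orders are of Wiberg's kind, in the IAO basis and the charges are IAO charges, at B3LYP-D3(BJ)/def2-SVP. The two bonds we have just measured carry a bond order of 0.40 for C2-C1 at the transition state and a bond order of 0.42 for S5-C8. On the vinyl side of the ring stand a bond order of 1.37 for C6-S5 and a bond order of 1.45 for C2-C6. On the allyl side stand a bond order of 1.47 for C8-C7 and a bond order of 1.45 for C7-C1. Now look at the atoms of the breaking bond. The sulfur carries 0.14 e on S5 at the reactant end of the path and -0.04 e on S5 at the transition state. Its partner carries -0.32 e on C8 at the reactant end of the path and -0.25 e on C8 at the transition state.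

That leaves your last question, how far the bonds have come. C2-C1 has covered 41% of the way to its product bond order, and S5-C8 has covered 57% of the way to its product bond order. The two forming and breaking bonds have made 49% of their change in bond order on average. The blind forecast that the transition state would be central holds: this is a central transition state.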